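`C[C:8]1=[CH:2][CH2:6][S:5](=O)(=O)[CH2:3][CH:1]=[C:7]1C#N>>C/[C:8]([CH:2]=[CH2:6])=[C:7](\C#N)[CH:1]=[CH2:3].O=[S:5]=O`

`C[C:8]1=[CH:2][CH2:6][S:5](=O)(=O)[CH2:3][CH:1]=[C:7]1c1ccccn1>>C/[C:8]([CH:2]=[CH2:6])=[C:7](\c1ccccn1)[CH:1]=[CH2:3].O=[S:5]=O`

The two reactions drawn here belong to one class: read from left to right, each is a cheletropic loss of sulfur dioxide from a 2,7-dihydrothiepine 1,1-dioxide to a hexa-1,3,5-triene whose middle double bond is cis along the chain.

Both reactants share one seven-membered ring of six carbon atoms and one sulfur atom, and the sulfur carries two oxygen atoms. The labelled skeleton is the same in the cyano member and the 2-pyridyl member. S5 stands between two methylene carbons, C6 and C3. From C6 the ring runs through C2, which is double-bonded to C8; from C3 it runs through C1, which is double-bonded to C7; and C8 and C7 are joined by a single bond. C8 bears a methyl group in both members.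

Two bonds break, C6-S5 and C3-S5, and no bond forms between atoms that were apart in the reactant. The ring opens, and S5 leaves with its two oxygen atoms. C6-C2, C1-C3 and C8-C7 each rise to a double bond, while C2-C8 and C7-C1 each drop to a single bond.

The one group that differs stands on C7: a cyano group in the cyano member, a 2-pyridyl group in the 2-pyridyl member. C7 carries neither breaking bond. It lies two bonds from C3 and is an end of both C8-C7 and C7-C1.

The products of each member are sulfur dioxide and an open-chain triene, whose six chain carbons run from C6 through C2, C8, C7 and C1 to C3.

Electronic energy and the gas phase apply to every barrier here; the geometries come from B3LYP-D3(BJ)/def2-SVP for both levels; which barrier is the lower is said only for gaps over 1.0 kcal/mol; both members' barriers are counted from the reactant at its lowest located minimum.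

At B3LYP-D3(BJ)/def2-SVP one finds a barrier of 21.3 kcal/mol for the cyano member and of 23.4 kcal/mol for the 2-pyridyl member: the two lie 2.1 kcal/mol apart, and the cyano member has the lower barrier.

At B3LYP-D3(BJ)/def2-TZVP, the cyano member has a barrier of 26.1 kcal/mol and the 2-pyridyl member one of 28.1 kcal/mol, a gap of 2.0 kcal/mol with the cyano member as the lower.

Going from B3LYP-D3(BJ)/def2-SVP to B3LYP-D3(BJ)/def2-TZVP, the barrier of the cyano member moves by +4.8 kcal/mol, that of the 2-pyridyl member by +4.7 kcal/mol; the gap, the 2-pyridyl member's barrier less the cyano member's, goes from +2.1 kcal/mol to +2.0 kcal/mol: a move of 0.1 kcal/mol.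

For the 128 pairs counted in this class, which 92 reactions make up, the median size of a barrier's move is 4.9 kcal/mol, that of a gap's move 0.2 kcal/mol; 0.6 kcal/mol or less is the move of eight gaps in ten; taken over the 67 pairs whose gap is called at B3LYP-D3(BJ)/def2-SVP: the same order at B3LYP-D3(BJ)/def2-TZVP in 60, the other order in none, too close to call in 7; this pair is one of those counted.

Where a further pair of the class comes in, take the gap at B3LYP-D3(BJ)/def2-SVP as the estimate of the gap at B3LYP-D3(BJ)/def2-TZVP, usually to within 0.6 kcal/mol; a single barrier is another matter: its median move, 4.9 kcal/mol, is at least twice the gap's, 0.2 kcal/mol; how true either level is lies outside these numbers.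

For this pair the gap's move is 0.1 kcal/mol: within the 0.6 kcal/mol that covers eight cases of ten; the pair's order holds: the cyano member has the lower barrier at B3LYP-D3(BJ)/def2-SVP and at B3LYP-D3(BJ)/def2-TZVP.

How often such an estimate holds was counted on some computed cases of the class; for further cases it may hold less often.

On the same geometries the more reliable ωB97M-V/def2-TZVP gives barriers of 37.7 kcal/mol for the cyano member and 40.4 kcal/mol for the 2-pyridyl member.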